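In the diene `[CH2:8]=[CH:7][C:2](=[CH2:3])CC` an ethyl group sits on C2, the inner carbon that is double-bonded to the methylene end C3 and single-bonded to C7. C7 carries only hydrogen and is double-bonded to the other methylene end, C8. In the alkene `[CH2:5]=[CH:1]C(=O)OC` the methyl ester group sits on C1, and C5 is an unsubstituted methylene end.

Which bonds must change to reach `CCC1=CCC[C@@H](C(=O)OC)C1`? Written with labels, the step is `CC[C:2]([CH:7]=[CH2:8])=[CH2:3].COC(=O)[CH:1]=[CH2:5]>>CC[C:2]1=[CH:7][CH2:8][CH2:5][C@@H:1](C(=O)OC)[CH2:3]1`. C8-C5 forms and C3-C1 forms. C8-C7, C2-C3 and C5-C1 each drop to a single bond, while C7-C2 rises to a double bond. The product is thus a cyclohexene in which the carbon with the ester group is joined to the methylene carbon next to the ethyl-bearing alkene carbon.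

What shape does the saddle point have? In the optimised structure the reacting atoms form a ring of six atoms, the diene is s-cis, and the approach is endo.

How high is the barrier, and what does the step release? For the energies, the level is B3LYP-D3(BJ)/def2-SVP in the gas phase and the energies are given in electronic energy, unless something else is named; a barrier is counted from the separated molecules. The calculation finds a 9.0 kcal/mol barrier in electronic energy above the separated molecules at B3LYP-D3(BJ)/def2-SVP in the gas phase. Beside it stands a reaction energy in electronic energy between the separate, relaxed molecules of the two sides at B3LYP-D3(BJ)/def2-SVP in the gas phase that comes to -47.3 kcal/mol.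

From here on the optimised structures of the saddle point and of the minima on both sides are kept as they are, and only the energies are worked out anew on those geometries. What comes out with the triple-zeta basis set and the same functional? The result is a 13.3 kcal/mol barrier in electronic energy above the separated molecules at B3LYP-D3(BJ)/def2-TZVP//B3LYP-D3(BJ)/def2-SVP in the gas phase. As for the shift, set against B3LYP-D3(BJ)/def2-SVP, B3LYP-D3(BJ)/def2-TZVP//B3LYP-D3(BJ)/def2-SVP raises the barrier, counted from the separated molecules, by 4.2 kcal/mol, both in electronic energy in the gas phase. The reaction energy is then a reaction energy in electronic energy between the separate, relaxed molecules of the two sides at B3LYP-D3(BJ)/def2-TZVP//B3LYP-D3(BJ)/def2-SVP in the gas phase that comes to -38.8 kcal/mol.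

What does the second functional give, one basis set after the other? On the same geometries the outcome is a 7.4 kcal/mol barrier in electronic energy above the separated molecules at PBE0-D3(BJ)/def2-SVP//B3LYP-D3(BJ)/def2-SVP in the gas phase. Here, set against B3LYP-D3(BJ)/def2-SVP, PBE0-D3(BJ)/def2-SVP//B3LYP-D3(BJ)/def2-SVP lowers the barrier, counted from the separated molecules, by 1.7 kcal/mol, both in electronic energy in the gas phase. Next comes a 10.6 kcal/mol barrier in electronic energy above the separated molecules at PBE0-D3(BJ)/def2-TZVP//B3LYP-D3(BJ)/def2-SVP in the gas phase. For this level, set against B3LYP-D3(BJ)/def2-SVP, PBE0-D3(BJ)/def2-TZVP//B3LYP-D3(BJ)/def2-SVP raises the barrier, counted from the separated molecules, by 1.5 kcal/mol, both in electronic energy in the gas phase.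

And the third functional? Computed here is a 13.5 kcal/mol barrier in electronic energy above the separated molecules at ωB97X-D/def2-SVP//B3LYP-D3(BJ)/def2-SVP in the gas phase. In this case, set against B3LYP-D3(BJ)/def2-SVP, ωB97X-D/def2-SVP//B3LYP-D3(BJ)/def2-SVP raises the barrier, counted from the separated molecules, by 4.4 kcal/mol, both in electronic energy in the gas phase. The series closes with a 17.3 kcal/mol barrier in electronic energy above the separated molecules at ωB97X-D/def2-TZVP//B3LYP-D3(BJ)/def2-SVP in the gas phase. At the end of the series, set against B3LYP-D3(BJ)/def2-SVP, ωB97X-D/def2-TZVP//B3LYP-D3(BJ)/def2-SVP raises the barrier, counted from the separated molecules, by 8.2 kcal/mol, both in electronic energy in the gas phase.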